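I start at the reactant end of the path, with nothing but the drawn structures in front of me. The reaction as drawn is `FC(F)(F)OC[C:4](COC(F)(F)F)=[O+:2][O-:3].[NH3:8]>>FC(F)(F)OC[C:4](COC(F)(F)F)([O:2][OH:3])[NH2:8]`.

As drawn, from left to right, this step is an addition of an N-H bond across a carbonyl oxide.

I take one partner: `FC(F)(F)OC[C:4](COC(F)(F)F)=[O+:2][O-:3]`. C4 is the central carbon. It carries two identical side chains, each a methylene group joined through oxygen to a trifluoromethyl group. C4 is double-bonded to O2, and O2 is bonded to O3. O2 bears the formal positive charge, O3 the formal negative one. I take the other partner: `[NH3:8]`. N8 holds H8, the hydrogen that moves.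

Now I write down what has to change. C4-N8 forms. O3-H8 forms. N8-H8 breaks. That makes two bonds that form and one that breaks, and H8 moves from N8 to O3. C4-O2 drops to a single bond. In the drawn product, C4 carries N8, O2 and both side chains, O2 is still bonded to O3, and O3 holds the former H8.

I need my terms now, and I fix them once. Unless something else is named, barriers are counted from the complex of the two partners and given in electronic energy, in the gas phase, at B3LYP-D3(BJ)/def2-SVP. By bond order is meant the Wiberg bond order in the IAO basis, by charge the IAO charge.

Where does the transition state lie? The transition state comes at 31% of the stretch of the path in which the bonds change.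

Now I read C4-N8, O3-H8 and N8-H8 at one point of the path. Once 31% of the stretch of the path in which the bonds change lies behind, the electronic energy at B3LYP-D3(BJ)/def2-SVP in the gas phase has come to 2.3 kcal/mol above the complex of the two partners; C4-N8 measures 2.09 Å (bond order 0.33), O3-H8 measures 1.95 Å (0.09), N8-H8 measures 1.04 Å (0.83).

How high is the climb? It comes out as a barrier of 2.3 kcal/mol at B3LYP-D3(BJ)/def2-SVP in the gas phase, in electronic energy, above the complex of the two partners. Right beside it stands a barrier of 3.5 kcal/mol at ωB97M-V/def2-TZVP//B3LYP-D3(BJ)/def2-SVP in the gas phase, in electronic energy, above the complex of the two partners.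

How far have the bond changes come at the transition state? Judged by how far the bond changes have come at the transition state, 16% on average (under 40% early, over 60% late), the transition state is early; the per cent of the stretch says where it lies on the way, which is another measure.

I set N8-H8 against C4-N8. At the transition state, N8-H8 is less advanced than C4-N8. Then I set N8-H8 against O3-H8. At the transition state, N8-H8 and O3-H8 are about equally far along.

Do the bonds change together or one after the other? Along the path O3-H8 and N8-H8 change together. I take the other pair, N8-H8 and C4-N8, and commit to it as well: along the path N8-H8 lags behind C4-N8. The path runs in one stage.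

Now I look at H8 and the two bonds that share it, N8-H8 and O3-H8, and at C4-N8 too. Once 98% of the stretch of the path in which the bonds change lies behind, the electronic energy at B3LYP-D3(BJ)/def2-SVP in the gas phase has come to 34.7 kcal/mol below the complex of the two partners; C4-N8 measures 1.48 Å (bond order 0.99), O3-H8 measures 0.99 Å (0.75), N8-H8 measures 1.78 Å (0.12).

The path goes on beyond the point at 98% of that stretch: the energy there is still 4.1 kcal/mol above the minimum at the product end of the path. The calculation gives a reaction energy of -38.8 kcal/mol at B3LYP-D3(BJ)/def2-SVP in the gas phase, in electronic energy, between the minima at the two ends of the path.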